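In `CCOC(=O)[C@@H]1[C@@H](C)[C@@H:4]2[C:6](=O)[O:3][C@H:1]1[CH:2]=[CH:8]2>>O=[C:6]=[O:3].CCOC(=O)[C@@H]1[C@@H](C)[CH:4]=[CH:8][CH:2]=[CH:1]1`, the carbon joined to C1 bears an ethyl ester group, the carbon joined to C4 bears a methyl group, and these two substituted carbons are bonded to each other. C1 carries one hydrogen besides O3 and C2, and C4 carries one hydrogen besides C6 and C8. The reactant is a lactone: C6 is a carbonyl carbon bonded to C4, and O3 links C6 to C1. A second link between C1 and C4 runs through the alkene carbons C2 and C8, each bearing one hydrogen, with C2 joined to C1 and C8 joined to C4. A third link between them runs through the two substituted carbons. The one reactant molecule gives two product molecules. C4-C6 and C1-O3 break, and C6 leaves with O3 and its carbonyl oxygen as carbon dioxide, in which O3-C6 rises to a double bond. The other product is an ethyl ester and a diene, with a ring of six carbon atoms. In it, C4-C8 rises to a double bond, C2-C1 rises to a double bond, and C8-C2 drops to a single bond.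

The numbers of 30 reactions of our own computing, each, as drawn, a retro-Diels-Alder loss of carbon dioxide from the bicyclic adduct of a 2-pyrone and an alkene, stand together on a card (a summary in numbers, counted over reactions of one class) of this reaction's class; these reactions all start from the adduct of 2-pyrone, methyl 2-pyrone-3-carboxylate or methyl 2-pyrone-5-carboxylate, and an alkene that bears two or three groups on its double bond. At ωB97M-V/def2-TZVP//B3LYP-D3(BJ)/def2-SVP in the gas phase, all energies are electronic; a barrier counts from the minimum at the reactant end of the path. On the card the middle eight tenths of the barriers run from 37.2 kcal/mol to 40.1 kcal/mol, around a median of 38.5 kcal/mol. Estimating each member by the median of all the others gives a mean absolute error of 1.2 kcal/mol, and 93% of the members come out within two kcal/mol. The other members' median gives this reaction 38.5 kcal/mol. Computed, this reaction's barrier comes to 38.4 kcal/mol. This reaction's barrier falls inside the span of eight of ten of the card's barriers. Estimate and calculation lie 0.1 kcal/mol apart, the estimate too high; on the mean the card errs by 1.2 kcal/mol, so this miss is the smaller. At the saddle point, the card has C4-C6 between 1.77 Å and 1.85 Å in eight of ten reactions and estimates 1.81 Å; calculated: 1.76 Å; the card has C1-O3 between 2.11 Å and 2.23 Å in eight of ten reactions and estimates 2.17 Å; calculated: 2.20 Å.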